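Notes to self on the chloro nitrile oxide plus acetylquinone cycloaddition. Start from the drawings. The three-atom partner is `Cl[C:1]#[N+:3][O-:2]`: C1 carries the chlorine and is triply bonded to N3, N3 has the formal positive charge, and O2 at the other end has the formal negative charge. The other partner is `CC(=O)C1=CC(=O)[CH:8]=[CH:9]C1=O`, a six-membered ring with two ring carbonyl groups and two ring double bonds. One of those double bonds carries the acetyl group and stays as drawn. The reacting one is C9-C8, where both carbons carry a hydrogen only. C8 is next to the ring carbonyl carbon that lies on the side away from the acetyl-bearing carbon; C9 is next to the ring carbonyl carbon that is directly joined to the acetyl-bearing carbon.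

The product is `CC(=O)C1=CC(=O)[C@@H:8]2[O:2][N:3]=[C:1](Cl)[C@@H:9]2C1=O`. Two bonds form: C1-C9 is a new bond and O2-C8 is a new bond. C9-C8 drops to a single bond. C1-N3 goes from the drawn triple bond to a drawn double bond. The atoms C1, N3, O2, C8 and C9 make up the new five-membered ring, fused to the six-membered one, and C8 and C9 become stereocentres. The formal charges on N3 and O2 are gone in the product.

Questions to carry along the path. Where do the atoms of the two new bonds stand at the start of the stretch in which the bonds change, and what is the energy there? Where on that stretch does the transition state lie? How high is the barrier? In how many stages do the bonds change? Where do lengths and energy end up?

Conventions, once: the charges are IAO charges and the bond orders are of Wiberg's kind, in the IAO basis. For the energies, barriers are counted from the complex of the two partners; unless something else is named they are given in electronic energy, in the gas phase, at B3LYP-D3(BJ)/def2-SVP.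

Starting at the reactant end, look at the two gaps that have to close: at 1% of the stretch of the path in which the bonds change the electronic energy at B3LYP-D3(BJ)/def2-SVP in the gas phase is 4.9 kcal/mol above the complex of the two partners, with C1-C9 at 2.64 Å (bond order 0.05), O2-C8 at 2.62 Å (0.05).

Next thing to locate is the top of the profile. In the calculation, the transition state comes at 32% of the stretch of the path in which the bonds change. Judged by how far the bond changes have come, the transition state is early. At that top the path has a barrier in electronic energy above the complex of the two partners at B3LYP-D3(BJ)/def2-SVP in the gas phase that comes to 9.3 kcal/mol. A single-point check on the same geometries returns a barrier in electronic energy above the complex of the two partners at ωB97M-V/def2-TZVP//B3LYP-D3(BJ)/def2-SVP in the gas phase that comes to 11.6 kcal/mol.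

Now the course of the two new bonds past the top. The computed progress says that C1-C9 is half changed at 49% of the stretch of the path in which the bonds change, and that O2-C8 is half changed at 58% of that stretch. As for the overall course, along the path the bonds change in one stage.

What remains is the product end, with the same two distances and the energy to look at: at 100% of the stretch of the path in which the bonds change the electronic energy at B3LYP-D3(BJ)/def2-SVP in the gas phase is 29.9 kcal/mol below the complex of the two partners, with C1-C9 at 1.55 Å (bond order 0.93), O2-C8 at 1.60 Å (0.83).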